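Notes for later, sulfoxide and peracid. Start with `O=[S:4]1CCCC1`: a ring of five members, one sulfur and four carbons. The sulfur of that ring is S4; it carries one oxygen and its two ring carbons. The other molecule is `FC(F)(F)[C:8](=[O:5])[O:6][OH:1]`. C8 carries the trifluoromethyl group, a doubly bonded O5 and a singly bonded O6. O6 is joined to O1, and O1 carries H1, so the chain from C8 runs through two oxygens to the hydrogen. S4 has no hydrogen on it, and O5 has none either.

The whole step as drawn: `O=[S:4]1CCCC1.FC(F)(F)[C:8](=[O:5])[O:6][OH:1]>>O=[S:4]1(=[O:1])CCCC1.FC(F)(F)[C:8]([OH:5])=[O:6]`. The step drawn here, read from left to right, is an oxidation of a sulfoxide to a sulfone by a peracid. The barrier is computed for the neutral sulfoxide and the neutral peracid in the gas phase, so it gives no rate, and this step alone does not show how a sulfoxide compares with its sulfide.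

Reading the two sides against each other, O1 leaves O6 for S4 and H1 leaves O1 for O5. S4-O1 forms and H1-O5 forms; O1-H1 breaks and O1-O6 breaks. O6-C8 rises to a double bond and C8-O5 drops to a single bond. The two ring carbons stay on S4 on both sides of the arrow, and the trifluoromethyl group stays on C8.

Two conventions before any number. Unless something else is named, an energy here is an electronic energy at B3LYP-D3(BJ)/def2-SVP in the gas phase and a barrier is counted from the complex of the two partners. The bond orders are of Wiberg's kind, in the IAO basis.

The atoms to watch along the path are S4, O1, O6, H1 and O5. At 2% of the stretch of the path in which the bonds change, the electronic energy at B3LYP-D3(BJ)/def2-SVP in the gas phase is 4.9 kcal/mol above the complex of the two partners, with S4-O1 at 2.49 Å (bond order 0.08), H1-O5 at 1.88 Å (0.07), O1-H1 at 0.99 Å (0.77), O1-O6 at 1.47 Å (0.89).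

Where does the transition state lie? The transition state comes at 28% of the stretch of the path in which the bonds change. How high is that saddle point? The calculation gives a barrier of 8.1 kcal/mol at B3LYP-D3(BJ)/def2-SVP in the gas phase, in electronic energy, above the complex of the two partners. A second figure for this climb is a barrier of 15.2 kcal/mol at ωB97M-V/def2-TZVP//B3LYP-D3(BJ)/def2-SVP in the gas phase, in electronic energy, above the complex of the two partners.

Where do the four bonds stand at that point? At the transition state the four forming and breaking bonds stand, on average, at 19% of their change in bond order; under 40% counts as early and over 60% as late, so it is early; the per cent of the stretch measures something else, the place on the way. Which has come further there, O1-O6 or S4-O1? At the transition state, O1-O6 is further along than S4-O1.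

Do the four bonds change together or one after the other? Along the path O1-O6 changes before S4-O1, and along the path S4-O1 changes before H1-O5. Along the path H1-O5 and O1-H1 change together. In figures, O1-O6 reaches half of its change at 35% of the stretch of the path in which the bonds change, and S4-O1 reaches half of its change at 56% of that stretch. H1-O5 reaches half of its change at 91% of that stretch, and O1-H1 reaches half of its change at 91% of that stretch. The path has a single stage.

Now the two bonds at H1 again, beside S4-O1 and O1-O6. At 77% of the stretch of the path in which the bonds change, the electronic energy at B3LYP-D3(BJ)/def2-SVP in the gas phase is 8.7 kcal/mol below the complex of the two partners, with S4-O1 at 1.69 Å (bond order 0.79), H1-O5 at 1.71 Å (0.20), O1-H1 at 1.07 Å (0.64), O1-O6 at 2.27 Å (0.07). The path goes on beyond the point at 77% of that stretch: the energy there is still 59.1 kcal/mol above the minimum at the product end of the path. Over the whole path the calculation has a -67.8 kcal/mol reaction energy at B3LYP-D3(BJ)/def2-SVP in the gas phase, in electronic energy, between the minima at the two ends of the path. The def2-SVP basis is too small for the bonds of oxidised sulfur. This step's reaction energy is better taken from ωB97M-V/def2-TZVP, which on the same geometries gives -83.4 kcal/mol.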